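`FC(F)[C:2]1=[CH:10][C:7](=[O:1])[C:4](=[O:5])[O:9]1>>FC(F)[C:2]([CH:10]=[C:7]=[O:1])=[O:9].[C-:4]#[O+:5]`

`FC(F)(F)O[C:2]1=[CH:10][C:7](=[O:1])[C:4](=[O:5])[O:9]1>>FC(F)(F)O[C:2]([CH:10]=[C:7]=[O:1])=[O:9].[C-:4]#[O+:5]`

The two reactions drawn here belong to one class: read from left to right, each is a loss of carbon monoxide from a furan-2,3-dione to an alpha-oxoketene.

The single change between the two structures is the group on C2: the difluoromethyl member bears a difluoromethyl group there, bonded through its carbon, and the trifluoromethoxy member bears a trifluoromethoxy group, bonded through its oxygen. Each reactant is a five-membered ring of four carbons and one oxygen, with two neighbouring carbonyl groups and one carbon-carbon double bond in the ring. In both members O9-C4 and C4-C7 break, and no bond forms. C10 carries one hydrogen. C7-C10 rises to a double bond, O9-C2 rises to a double bond, and C10-C2 drops to a single bond. C4-O5 rises to a triple bond. The changed group thus stands on C2, which is an end of neither breaking bond; C2 is bonded to O9, an end of O9-C4, and to C10. The ring opens to a chain in which C2 is a carbonyl carbon bearing O9 and C7 is the ketene carbon bearing O1. The products of each member are carbon monoxide, made of C4 and O5, and an alpha-oxoketene that keeps the member's group on C2.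

The numbers compared are electronic energies at B3LYP-D3(BJ)/def2-SVP; both media are asked on one set of geometries, optimised in the gas phase; gaps of 1.0 kcal/mol or less are left uncalled; either member's barrier starts from the reactant at its lowest located minimum. The barriers in the gas phase are 23.9 kcal/mol for the difluoromethyl member and 15.8 kcal/mol for the trifluoromethoxy member, a gap of 8.1 kcal/mol with the trifluoromethoxy member as the lower. The difluoromethyl member's barrier stands at 25.4 kcal/mol and the trifluoromethoxy member's at 17.0 kcal/mol in a conductor-like polarizable continuum model of toluene; the gap is 8.4 kcal/mol, and the lower barrier is the trifluoromethoxy member's. The difluoromethyl member's barrier moves by +1.5 kcal/mol from the gas phase to the conductor-like model of toluene, the trifluoromethoxy member's by +1.2 kcal/mol: the gap (the trifluoromethoxy member's barrier less the difluoromethyl member's) goes from -8.1 kcal/mol to -8.4 kcal/mol and so moves by 0.3 kcal/mol. Among 345 counted pairs that 238 reactions of the class form, by size, the median move is 1.6 kcal/mol for a barrier and 0.2 kcal/mol for a gap, and eight gaps of ten move by 0.5 kcal/mol or less; among the 196 pairs with a called gap in the gas phase the order is the same in the conductor-like model of toluene for 185, the other way round for none and too close to call for 11; the count holds this pair too. Should a further pair of this class come up, the gap in the gas phase carries over to the conductor-like model of toluene as it is, within 0.5 kcal/mol in eight cases of ten; against a gap's 0.2 kcal/mol, a barrier's own median move is 1.6 kcal/mol: twice as much or more; what is counted is how the change of medium carries through a pair, not the error of the continuum model. The gap of this pair moves by 0.3 kcal/mol, which lies within the 0.5 kcal/mol of eight in ten; the trifluoromethoxy member has the lower barrier in the gas phase and in the conductor-like model of toluene alike: the order holds.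

How often such an estimate holds was counted on some computed cases of the class; for further cases it may hold less often.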